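Look at the groups around the reacting atoms in `C/[CH:9]=[CH:6]\[CH2:5][O:2]/[CH:7]=[CH:3]/c1ccoc1>>C[C@H:9]([CH:6]=[CH2:5])[C@H:3](c1ccoc1)[CH:7]=[O:2]`. C3 carries the furan ring and one hydrogen, and a double bond joins it to C7. C7 carries the ether oxygen O2. On the other side of O2 sits the methylene carbon C5, then C6, and a double bond joins C6 to C9, which carries the methyl group. The substrate is an allyl vinyl ether, and a synthetic chemist reads that as the starting material of a Claisen rearrangement. C3-C7 is drawn trans and C6-C9 is drawn cis.

Now go through what has to change from left to right. Along the chain from C3 to C9 there are six atoms: C3, C7, O2, C5, C6 and C9. The two ends of that chain meet: C3-C9 forms, and this is the new carbon-carbon bond. O2-C5 breaks, so the allyl part leaves the oxygen and ends up on carbon. C7-O2 rises to a double bond. In the product C7 is the aldehyde carbon. C5-C6 rises to a double bond, and C5 becomes the methylene end of a vinyl group. C3-C7 drops to a single bond, and C6-C9 drops to a single bond. The furan ring is the same on both sides of the arrow and stays on C3. The product has two neighbouring stereocentres: C3 carries the furan ring and the aldehyde group, and C9 carries the methyl group and the vinyl group. At the saddle point the reacting atoms form a ring of six atoms, and that ring is a boat.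

How high is the barrier for this move of the allyl part from O2 to C3?

No structure was relaxed in a solvent: each number there rests on single points at the gas-phase geometries and is set against the gas phase; energies are electronic, at B3LYP-D3(BJ)/def2-SVP, the barrier counted from the minimum at the reactant end of the path; 0.5 kcal/mol or less counts as about the same. The calculation gives this rearrangement a barrier of 29.4 kcal/mol in the gas phase. With the conductor-like model, acetonitrile lowers the barrier by 1.2 kcal/mol; toluene lowers it by 0.6 kcal/mol. With SMD, acetonitrile lowers the barrier by 0.3 kcal/mol; toluene leaves it unchanged to the tenth of a kcal/mol: both count as about the same as in the gas phase. The two continuum models part most for acetonitrile: SMD gives a barrier 0.9 kcal/mol higher than the conductor-like model. Charges are IAO charges. The labelled atoms are C3, C7, O2, C5, C6 and C9, the chain from the furan-bearing carbon through the ether oxygen to the methyl-bearing carbon: C3-C9 forms, O2-C5 breaks, C7-O2 and C5-C6 each rise to a double bond, and C3-C7 and C6-C9 each drop to a single bond. The labelled atoms bear 0.20 e more charge, whatever its sign, at the transition state than at the reactant end of the path. Take 100 steps computed alike whose labelled atoms bear over 0.10 e more charge, signs aside, at the transition state: acetonitrile in the conductor-like model lowers the barrier in 64 of them, leaves it about the same in 20 and raises it in 16; this step is among the 64 with the lower barrier; in SMD acetonitrile leaves this step's barrier about the same.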